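`CCOC(=O)/[CH:7]=[CH:3]/C.C[C:10](=[O:2])[O:4][OH:5]>>CCOC(=O)[C@H:7]1[C@H:3](C)[O:5]1.C[C:10]([OH:2])=[O:4]`

`CCOC(=O)/[CH:7]=[CH:3]/C.FC(F)(F)[C:10](=[O:2])[O:4][OH:5]>>CCOC(=O)[C@@H:7]1[C@@H:3](C)[O:5]1.FC(F)(F)[C:10]([OH:2])=[O:4]`

Each of the two reactions drawn here, read from left to right, is an epoxidation of an alkene by a peracid (the Prilezhaev reaction).

The methyl member and the trifluoromethyl member start from the same alkene, ethyl crotonate, `C/[CH:3]=[CH:7]/C(=O)OCC`: C3 carries a methyl group and C7 carries the ethyl ester group. The partner of this alkene is a peracid: peracetic acid, `C[C:10](=[O:2])[O:4][OH:5]`, in the methyl member and trifluoroperacetic acid, `[O:2]=[C:10]([O:4][OH:5])C(F)(F)F`, in the trifluoromethyl member. In each peracid, C10 is double-bonded to O2 and single-bonded to O4, and O4 carries O5, which carries H5.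

The bond changes as drawn are the same in both members. At the alkene, C3-O5 and C7-O5 form, and C3-C7 drops to a single bond. At the peracid, O5-O4 and O5-H5 break, H5-O2 forms, C10-O2 drops to a single bond, and O4-C10 rises to a double bond.

The members differ in the group on C10, which is a methyl group in the methyl member and a trifluoromethyl group in the trifluoromethyl member. This group stands on neither alkene carbon. Its place is on C10, the atom bonded to O2 and O4, each of which gains or loses a bond.

The alkene becomes an epoxide, a three-membered ring of two carbons and one oxygen. Its ring atoms are C3, C7 and O5. The peracid becomes a carboxylic acid with the former H5 on O2: acetic acid, `CC(=O)O`, in the methyl member and trifluoroacetic acid, `O=C(O)C(F)(F)F`, in the trifluoromethyl member.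

The kind of energy and the level stay the same throughout: electronic energy, at B3LYP-D3(BJ)/def2-SVP; for either member a barrier is the height above the separated molecules; no lower barrier is named where the two lie within 1.0 kcal/mol; each structure is the one optimised in the gas phase, and the solvent model is laid on it by a single point.

The barriers in the gas phase are 14.4 kcal/mol for the methyl member and 6.9 kcal/mol for the trifluoromethyl member: the two lie 7.5 kcal/mol apart, and the trifluoromethyl member has the lower barrier.

In a conductor-like polarizable continuum model of acetonitrile, the methyl member has a barrier of 13.8 kcal/mol and the trifluoromethyl member one of 6.1 kcal/mol; between the two lies a gap of 7.7 kcal/mol, the trifluoromethyl member being the lower.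

The methyl member's barrier moves by -0.6 kcal/mol from the gas phase to the conductor-like model of acetonitrile, the trifluoromethyl member's by -0.8 kcal/mol; the gap, the trifluoromethyl member's barrier less the methyl member's, goes from -7.5 kcal/mol to -7.7 kcal/mol: a move of 0.2 kcal/mol.

Taking the counted pairs of the class together, 539 pairs of 397 reactions, a barrier's move has a median size of 1.7 kcal/mol, a gap's move one of 0.5 kcal/mol, and eight of ten gaps move by no more than 1.3 kcal/mol; 380 of the pairs have a gap that is called in the gas phase: in the conductor-like model of acetonitrile the order is kept in 320 of these, turned round in 3 and too close to call in 57; this pair is among those counted.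

When a further pair of the class is taken up, the gap in the gas phase carries over to the conductor-like model of acetonitrile as it is, within 1.3 kcal/mol in eight cases of ten; the barriers themselves move at least twice as far: 1.7 kcal/mol in the median against 0.5 kcal/mol; these numbers leave aside how near the continuum model comes to the truth.

Here the gap moves by 0.2 kcal/mol and so lies within the 1.3 kcal/mol that eight of ten keep; the pair's order holds: the trifluoromethyl member has the lower barrier in the gas phase and in the conductor-like model of acetonitrile.

How often such an estimate holds was counted on some computed cases of the class; for further cases it may hold less often.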